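Notes to self on what "the barrier" means for this step, `CCC(=O)/[CH:8]=[CH:1]/[CH2:5][O:2][C:7](C)=[CH2:9]>>CCC(=O)[C@H:8]([CH2:9][C:7](C)=[O:2])[CH:1]=[CH2:5]`. Start with the drawn structures. O2 links the methylene C5 to C7, and C7 carries a methyl group and the terminal methylene C9. On the other side, C5 is joined to C1, and C1 is doubly bonded to C8, which bears the propanoyl group. C9-C8 forms and O2-C5 breaks. C7-O2 rises to a double bond and so does C5-C1, while C9-C7 drops to a single bond, as does C1-C8. The reacting atoms form a ring of six atoms at the transition state, and the path looked at here is the boat one, with the propanoyl carbonyl group s-cis to the reacting C1-C8 double bond. The product `[CH2:5]=[CH:1][C@@H:8]([CH2:9][C:7](C)=[O:2])C(=O)CC` has a stereocentre at C8.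

Now the blind reasoning. The forecaster reasoned that the methyl group on C7 should help bond formation at C9 somewhat. It reasoned that the acyl group on C8 would polarise the allyl part and bring the barrier down a bit. The forecaster expected the boat shape to cost extra on top of what a chair would need. For the reaction energy, the forecaster expected trading an enol ether for a ketone and an isolated alkene to release plenty of energy. It thought that the loss of enone conjugation at C8 would trim that release.

Convention before any energy: energies are given in electronic energy at ωB97M-V/def2-TZVP//B3LYP-D3(BJ)/def2-SVP in the gas phase, unless something else is named, and a barrier is counted from the reactant at its lowest located minimum. For the climb to the saddle point the calculation gives a barrier of 36.8 kcal/mol in electronic energy above the reactant at its lowest located minimum at ωB97M-V/def2-TZVP//B3LYP-D3(BJ)/def2-SVP in the gas phase. On the height: the blind forecast of 33.0 kcal/mol for the barrier in electronic energy above the reactant at its lowest located minimum at ωB97M-V/def2-TZVP//B3LYP-D3(BJ)/def2-SVP in the gas phase was 3.8 kcal/mol too low. From reactant to product the computed change is a -19.6 kcal/mol reaction energy in electronic energy between the separate, relaxed molecules of the two sides at ωB97M-V/def2-TZVP//B3LYP-D3(BJ)/def2-SVP in the gas phase. The blind forecast of -17.0 kcal/mol for the reaction energy in electronic energy between the separate, relaxed molecules of the two sides at ωB97M-V/def2-TZVP//B3LYP-D3(BJ)/def2-SVP in the gas phase was 2.6 kcal/mol too high.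

Next, same geometries and other levels: keeping the structures of the saddle point and of the minima on both sides as B3LYP-D3(BJ)/def2-SVP gave them, the barrier in electronic energy above the reactant at its lowest located minimum in the gas phase is 30.1 kcal/mol at B3LYP-D3(BJ)/def2-SVP, 36.8 kcal/mol at M06-2X/6-311+G(d,p), 34.0 kcal/mol at PBE0-D3(BJ)/def2-SVP, 37.8 kcal/mol at ωB97X-D/def2-SVP and 36.8 kcal/mol at ωB97M-V/def2-TZVP. Written as shifts against the geometry's own level, one by one: set against B3LYP-D3(BJ)/def2-SVP, PBE0-D3(BJ)/def2-SVP//B3LYP-D3(BJ)/def2-SVP raises the barrier, counted from the reactant at its lowest located minimum, by 3.8 kcal/mol, both in electronic energy in the gas phase. For the next functional, set against B3LYP-D3(BJ)/def2-SVP, M06-2X/6-311+G(d,p)//B3LYP-D3(BJ)/def2-SVP raises the barrier, counted from the reactant at its lowest located minimum, by 6.6 kcal/mol, both in electronic energy in the gas phase. Finally, set against B3LYP-D3(BJ)/def2-SVP, ωB97X-D/def2-SVP//B3LYP-D3(BJ)/def2-SVP raises the barrier, counted from the reactant at its lowest located minimum, by 7.6 kcal/mol, both in electronic energy in the gas phase.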